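What happens in this step, `C[C:3](=[NH:7])[O:5][CH2:9]/[CH:6]=[CH:4]/c1ccc([N+](=O)[O-])cc1>>C[C:3]([NH:7][C@H:4](c1ccc([N+](=O)[O-])cc1)[CH:6]=[CH2:9])=[O:5]`, how high is its barrier, and what does its transition state look like?

The forecaster thought at once of one concerted shift through a six-membered cycle, in which N7 would attack C4 while O5-C9 would break. Let us check that picture against the drawing. On the left, C3 carries a methyl group, a double bond to N7 and a single bond to O5. O5 is joined to C9, a methylene carbon, and C9 is joined to C6. C6 and C4 share a double bond, and C4 bears the nitrophenyl ring. On the right, N7 is bonded to C4, C3 has a double bond to O5, and the double bond now joins C6 and C9. So N7-C4 forms and O5-C9 breaks. C3-O5 rises to a double bond and N7-C3 drops to a single bond. C9-C6 rises to a double bond and C6-C4 drops to a single bond. The atoms N7, C3, O5, C9, C6 and C4 make up the reacting ring of six.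

The step drawn here, read from left to right, is a [3,3]-sigmatropic rearrangement of an allylic imidate to an amide (the Overman type).

The forecaster reasoned that trading a carbon-nitrogen double bond for a carbon-oxygen double bond should make the step strongly exothermic. From that exothermicity the forecaster inferred an early transition state. The forecaster also reasoned that the concerted reorganisation of the bonds would demand a real climb. The conjugation of the alkene with the ring would be lost on the way up, which should add to the cost. The forecaster judged the effect of the ring on the barrier to be small overall. It expected the breaking O5-C9 bond to be stretched only moderately and the forming N7-C4 bond to be longer still.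

Now to the calculation, one question at a time. Energies come first, and they need a convention: energies are given in electronic energy at ωB97M-V/def2-TZVP//B3LYP-D3(BJ)/def2-SVP in the gas phase and a barrier is counted from the minimum at the reactant end of the path, unless something else is named.

The search for the saddle point ends at a structure with a single imaginary frequency of 454i cm-1. The path has a single stage. The six atoms of the ring lie roughly as in the chair form of cyclohexane.

How high is the climb to that structure? The calculation gives a barrier of 42.0 kcal/mol at ωB97M-V/def2-TZVP//B3LYP-D3(BJ)/def2-SVP in the gas phase, in electronic energy, above the minimum at the reactant end of the path. The blind forecast of 28.0 kcal/mol for the barrier in electronic energy above the minimum at the reactant end of the path at ωB97M-V/def2-TZVP//B3LYP-D3(BJ)/def2-SVP in the gas phase came out 14.0 kcal/mol too low. For the step as a whole there is a reaction energy of -10.5 kcal/mol at ωB97M-V/def2-TZVP//B3LYP-D3(BJ)/def2-SVP in the gas phase, in electronic energy, between the minima at the two ends of the path.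

Next come the distances, starting with the bond that breaks. It begins as O5-C9 measuring 1.44 Å at the reactant end of the path. The optimised structure has O5-C9 measuring 1.98 Å at the transition state. The forecast of 2.00 Å for O5-C9 came out 0.02 Å too long, which counts as a hit.

The new bond ends as N7-C4 measuring 1.47 Å at the product end of the path. The calculation shows N7-C4 measuring 2.14 Å at the transition state. The forecast of 2.20 Å for N7-C4 came out 0.06 Å too long, which counts as a hit.

That leaves the look of the transition state, and for it we need one more convention: the charges are IAO charges and the bond orders are of Wiberg's kind, in the IAO basis, at B3LYP-D3(BJ)/def2-SVP. Take the charges on two atoms of the ring. O5 starts with -0.34 e on O5 at the reactant end of the path and then stands at -0.45 e on O5 at the transition state. C4 starts with -0.14 e on C4 at the reactant end of the path and then stands at -0.01 e on C4 at the transition state.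

Now walk around the ring by bond order. On the side of C3 stand C3-O5 with a bond order of 1.38 and N7-C3 with a bond order of 1.50. On the side of C6 stand C9-C6 with a bond order of 1.45 and C6-C4 with a bond order of 1.42. The two bonds that matter most to your question appear as N7-C4 with a bond order of 0.33 and O5-C9 with a bond order of 0.37.

How far has each of them come? N7-C4 has made 35% of its change in bond order, and O5-C9 has made 59% of its change in bond order. At the transition state, N7-C4 is less advanced than O5-C9. The two forming and breaking bonds have made 47% of their change in bond order on average at the transition state, and the structure has a synchronicity of 0.74 at the transition state. The blind forecast that the transition state would be early does not hold: the saddle point is central.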